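What does the transition state of this step look like, and how hard is it to reach?

Look at the drawn structures: `CC([N:1](C[C@@H](O)COc1cccc2c1cc[nH]2)Cc1ccc(cc1)C)C.CNC(=O)[CH2:5][Cl:6]>>CNC(=O)[CH2:5][N@+:1](Cc1ccc(C)cc1)(C[C@@H](O)COc1cccc2[nH]ccc12)C(C)C.[Cl-:6]`. In the substrate, N1 bears three carbon groups: an isopropyl group, a benzyl group with a methyl group on its ring, and a chain whose second carbon carries a hydroxyl group and which runs on through an ether oxygen to an indole ring. In the chloroacetamide, C5 is a methylene carbon that bears Cl6 and sits next to the carbonyl of a methylamide group. N1-C5 forms and C5-Cl6 breaks. Both reactants are neutral. In the product, N1 is a positively charged nitrogen with four carbon groups, and Cl6 is a chloride ion.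

The change drawn is an SN2 attack on an alkyl halide by a tertiary amine.

The forecaster reasoned that two neutral partners would give a charge-separated ion pair and that only the molecule itself could stabilise it. The forecaster expected the carbonyl beside C5 to lower the barrier by mixing with the breaking bond. The forecaster expected the three groups on N1 to raise the barrier and to discourage a very short N1-C5 contact. The forecaster reasoned that the hydroxyl group could help the departing chloride, but that some of this help might exist in the reactants. It pictured a late, ion-pair-like transition state with C5-Cl6 strongly stretched.

Now the geometry. Two reference lengths come from the calculation: C5-Cl6 at 1.79 Å at the reactant end of the path and N1-C5 at 1.52 Å at the end of the path. The structure your question asks about has 2.03 Å for N1-C5 and 2.36 Å for C5-Cl6 in the transition state. The forecast of 2.02 Å for N1-C5 proved 0.01 Å too short. As to the carbon-chlorine bond, the forecast of 2.35 Å for C5-Cl6 came out 0.01 Å too short. Around C5, the optimised geometry shows N1-C5-Cl6 at 169° in the transition state.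

Charges and Wiberg bond orders come from GFN2-xTB. The two reacting bonds then carry a bond order of 0.39 for N1-C5 at the saddle point and a bond order of 0.45 for C5-Cl6.

Which partner gives electrons? The substrate has given up charge at the saddle point, and the chloroacetamide has taken up charge at the saddle point.

That leaves the question of how hard the step is. The measure is gas-phase free energy (low modes treated after Grimme, 298 K, 1 atm), from the two partners' complex, save where noted. The source of both geometries and energies is a neural network potential named OrbMol v2. For this step the calculation yields a barrier of 35.6 kcal/mol. The blind forecast of 27.0 kcal/mol for the barrier ended up 8.6 kcal/mol too low. The path was followed from one initial conformer. The potential was fitted to ωB97M-V with def2-TZVPD.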